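A: The forecaster had the drawn reaction, the bonds that change, the level, the medium and the question. It had no number of the calculation. The step as drawn is `C[C:9]1=[C:3](c2ccccc2F)[CH2:1]C[CH2:5]1>>C[C:9]1=[CH:5]C[CH:1]=[C:3]1c1ccccc1F.[H][H]`.

As drawn, from left to right, this step is a loss of dihydrogen from a five-membered ring (a 1,4-elimination across the ring).

B: What can be read off the drawing?

A: C9 carries the methyl group and C3 carries the fluorophenyl group, and C3-C9 is the double bond of the ring. C1 is joined to C3 and carries H1. C5 is joined to C9 and carries H5.

B: Which bonds change?

A: H1-C1 and C5-H5 break, and H1-H5 forms. In the drawn product C1-C3 and C9-C5 rise to double bonds, and C3-C9 drops to a single bond.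

B: What did the forecaster make of that?

A: The forecaster reasoned that two strong carbon-hydrogen bonds must be substantially broken before the new bonds can pay back. It also argued that the two hydrogens would have to bend toward each other against the geometry of the ring.

B: Would the substituents offer any relief?

A: The forecaster thought the methyl and fluorophenyl groups would help a little. It reasoned that the fluorophenyl ring would conjugate with the diene that forms. It expected those groups to lower the barrier only slightly.

B: And the position of the transition state?

A: The forecaster judged the step to be clearly uphill. It reasoned that an alkene and two carbon-hydrogen bonds would be traded for a diene and a hydrogen molecule. So it expected a late transition state, displaced toward the product side.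

B: What would that mean for the distances?

A: The breaking carbon-hydrogen bonds should be stretched well past their normal length. The bond between the hydrogens should be almost formed at that point.

B: Now the calculation. How high is the climb?

A: The energies need a convention first. The setting, unless another is named: electronic energy, ωB97M-V/def2-TZVP//B3LYP-D3(BJ)/def2-SVP, the gas phase, with a barrier measured from the reactant at its lowest located minimum. For the overall step the calculation gives a 33.1 kcal/mol reaction energy at ωB97M-V/def2-TZVP//B3LYP-D3(BJ)/def2-SVP in the gas phase, in electronic energy, between the separate, relaxed molecules of the two sides. The climb itself comes out as a 65.3 kcal/mol barrier at ωB97M-V/def2-TZVP//B3LYP-D3(BJ)/def2-SVP in the gas phase, in electronic energy, above the reactant at its lowest located minimum. The blind forecast of 61.0 kcal/mol for the barrier in electronic energy above the reactant at its lowest located minimum at ωB97M-V/def2-TZVP//B3LYP-D3(BJ)/def2-SVP in the gas phase was 4.3 kcal/mol too low.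

B: Take the carbon-hydrogen bonds. Where do they begin?

A: The computed path begins with H1-C1 measuring 1.10 Å at the reactant end of the path and C5-H5 measuring 1.11 Å.

B: And at the top of the climb?

A: The optimised structure has C5-H5 measuring 1.59 Å at the transition state. The forecast of 1.48 Å for C5-H5 was 0.11 Å too short. H1-C1 at the transition state, 1.56 Å, and C5-H5, 1.59 Å, are about the same.

B: What about the two hydrogens themselves?

A: Their bond has H1-H5 measuring 0.76 Å at the product end of the path and H1-H5 measuring 0.98 Å at the transition state. The forecast of 1.00 Å for H1-H5 was 0.02 Å too long, which counts as a hit.

B: How do the bond orders look at that point?

A: Charges are IAO charges and bond orders are Wiberg bond orders in the IAO basis, at B3LYP-D3(BJ)/def2-SVP. The two breaking bonds show H1-C1 with a bond order of 0.40 at the transition state and C5-H5 with a bond order of 0.38, and the new one shows H1-H5 with a bond order of 0.49. Around the ring stand C1-C3 with a bond order of 1.34, C9-C5 with a bond order of 1.38 and C3-C9 with a bond order of 1.40.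

B: What do the departing hydrogens carry?

A: The calculation has 0.13 e on H1 at the reactant end of the path and 0.01 e on H1 at the transition state. The other hydrogen has 0.12 e on H5 at the reactant end of the path and 0.01 e on H5 at the transition state.

B: And the look of the transition state as a whole?

A: H1-H5 stands at 49% of its change in bond order. H1-C1 stands at 57% of its change in bond order, and C5-H5 stands at 59% of its change in bond order. At the transition state, C5-H5 and H1-C1 are about equally far along, and along the path C5-H5 and H1-C1 change together. The three forming and breaking bonds have made 55% of their change in bond order on average at the transition state. The three bonds come with a synchronicity of 0.95 at the transition state. The path has a single stage. The blind forecast that the transition state would be late does not hold: this is a central transition state.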